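Let's start with the drawing and with what sits on the reacting atoms: `N#CC[N:2]=[N+:7]=[N-:1].CC(C)C[C:5]#[CH:4]>>CC(C)C[c:5]1[n:2](CC#N)[n:7][n:1][cH:4]1`. N2 carries a methylene with a cyano group on it, and N7 and N1 complete the chain of three nitrogens. On the other partner, C5 carries an isobutyl group and C4 carries one hydrogen. As drawn, from left to right, this step is a 1,3-dipolar cycloaddition of an azide to an alkyne. Two bonds form, N2-C5 and N1-C4, and a five-membered ring closes in the product, with the isobutyl group on C5 next to the cyanomethyl group on N2. At the saddle point the reacting atoms N2, N7, N1, C4 and C5 form a ring of five atoms.

We optimise that saddle point and the minima on both sides at B3LYP-D3(BJ)/def2-SVP, and every other level on our board is a single point on those geometries. What do we want to know? How high does the saddle point stand above the two molecules, how much energy does the whole step release, and how far do these two numbers differ from level to level?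

The setting, unless another is named: electronic energy, B3LYP-D3(BJ)/def2-SVP, the gas phase, with a barrier measured from the separated molecules. We begin at the level of the geometries, where the calculation gives a barrier of 12.9 kcal/mol at B3LYP-D3(BJ)/def2-SVP in the gas phase, in electronic energy, above the separated molecules. For the whole step, we have a reaction energy of -75.0 kcal/mol at B3LYP-D3(BJ)/def2-SVP in the gas phase, in electronic energy, between the separate, relaxed molecules of the two sides.

Now we hold the structures in place and turn to the next name on the board. What does the single point say about this saddle point? Here we find a barrier of 11.3 kcal/mol at B3LYP-D3(BJ)/6-31G(d)//B3LYP-D3(BJ)/def2-SVP in the gas phase, in electronic energy, above the separated molecules. The two ends of the step come out with a reaction energy of -76.4 kcal/mol at B3LYP-D3(BJ)/6-31G(d)//B3LYP-D3(BJ)/def2-SVP in the gas phase, in electronic energy, between the separate, relaxed molecules of the two sides. Going from B3LYP-D3(BJ)/def2-SVP to B3LYP-D3(BJ)/6-31G(d)//B3LYP-D3(BJ)/def2-SVP, in electronic energy in the gas phase, lowers the barrier, counted from the separated molecules, by 1.6 kcal/mol.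

One last name stands on the board. What is the barrier on the same structures now? On those geometries we arrive at a barrier of 19.1 kcal/mol at M06-2X/6-311+G(d,p)//B3LYP-D3(BJ)/def2-SVP in the gas phase, in electronic energy, above the separated molecules. And the energy of the whole step? For that, the calculation has a reaction energy of -73.6 kcal/mol at M06-2X/6-311+G(d,p)//B3LYP-D3(BJ)/def2-SVP in the gas phase, in electronic energy, between the separate, relaxed molecules of the two sides. Going from B3LYP-D3(BJ)/def2-SVP to M06-2X/6-311+G(d,p)//B3LYP-D3(BJ)/def2-SVP, in electronic energy in the gas phase, raises the barrier, counted from the separated molecules, by 6.2 kcal/mol.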